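Bonds first. In `C[C@@:7]1(C(F)F)[CH:3]=[CH:8][C:4]1=O>>C/[C:7](C(F)F)=[CH:3]/[CH:8]=[C:4]=O` C4-C7 breaks, and that is the one bond drawn as lost outright. No new bond joins two atoms that were apart. The rest is a reshuffle among bonds already in place. C4-C8 rises to a double bond. C3-C7 rises to a double bond. C8-C3 drops to a single bond. Read off the drawing, this is a ring opening.

Now look at what is being opened. The drawn ring has four atoms, one of them a carbonyl carbon. C4 holds the carbonyl oxygen and is bonded to C8. C8 and C3 are the two alkene carbons of the ring. C3 is bonded to C7, and C7 carries a methyl group and a difluoromethyl group. In the open chain, C4 sits at the end, double-bonded to C8 on one side and to its oxygen on the other, and C7 is an alkene carbon that still holds both groups.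

The second route, `C[C@:7]1(C(F)F)[CH:3]=[CH:8][C:4]1=O>>C/[C:7](C(F)F)=[CH:3]\[CH:8]=[C:4]=O`, has the same bonds to break and to change. The reactants drawn for the two routes are mirror images, but either enantiomer can take either route. The fork lies in the new alkene at C3-C7. The chain on C3 can come out on the side of either group on C7. Each route takes its name from the alkene it gives: the Z-alkene path ends at `C/C(=C/C=C=O)C(F)F`, the E-alkene path at `C/C(=C\C=C=O)C(F)F`.

That leaves a chemist with plain questions. How high is the barrier on each path, and which one has the lower? What do the two carbons of the breaking bond carry at each transition state? Where along its path does each transition state sit? And how do the two products compare?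

For the energies ahead, unless the sentence names something else, read every energy as electronic energy at ωB97M-V/def2-TZVP on geometries from B3LYP-D3(BJ)/def2-SVP in the gas phase and every barrier as measured from the reactant at its lowest located minimum. For the saddle points, by bond order is meant the Wiberg bond order in the IAO basis, by charge the IAO charge, at B3LYP-D3(BJ)/def2-SVP.

Setting the two routes side by side, going from the E-alkene path to the Z-alkene path lowers the barrier in electronic energy above the reactant at its lowest located minimum at ωB97M-V/def2-TZVP//B3LYP-D3(BJ)/def2-SVP in the gas phase by 3.5 kcal/mol, from 31.2 kcal/mol to 27.7 kcal/mol. In the calculation, the Z-alkene path is favoured over the E-alkene path, of the paths computed.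

Now to the saddle points themselves. What does the carbonyl carbon C4 carry on each path? The charge on C4 at the E-alkene transition state, 0.40 e, and that at the Z-alkene transition state, 0.39 e, are about the same. And the other end of the breaking bond, C7? The Z-alkene path has a charge of -0.09 e on C7 at the Z-alkene transition state, and the E-alkene path has a charge of -0.11 e on C7 at the E-alkene transition state.

At what point along the path does each saddle point stand? The Z-alkene transition state is late, while the E-alkene transition state is central.

Next, the two open chains. The reaction energy in electronic energy between the reactant and the product, each at its lowest located minimum at ωB97M-V/def2-TZVP//B3LYP-D3(BJ)/def2-SVP in the gas phase on the E-alkene path, -3.5 kcal/mol, is lower than that on the Z-alkene path, -2.4 kcal/mol.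

One last check remains, on the method that built the geometries, which gives barriers of its own. The barrier in electronic energy above the reactant at its lowest located minimum at B3LYP-D3(BJ)/def2-SVP in the gas phase on the E-alkene path, 27.9 kcal/mol, is higher than that on the Z-alkene path, 24.6 kcal/mol.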